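The methyl member: `C[CH:4]=[C:5]=O.CC(C)OC[CH:9]=[O:2]>>CC(C)OC[C@H:9]1[C@H:4](C)[C:5](=O)[O:2]1`

The fluoro member: `O=[C:5]=[CH:4]F.CC(C)OC[CH:9]=[O:2]>>CC(C)OC[C@@H:9]1[C@@H:4](F)[C:5](=O)[O:2]1`

The two reactions drawn here belong to one class: read from left to right, each is a [2+2] cycloaddition of a ketene with a carbonyl compound to a beta-lactone.

One change only between the two drawings: the group on C4 is a methyl group in the methyl member and a fluoro group in the fluoro member. Note for later: that group is bonded directly to C4, and C4 is itself a reacting atom, one end of a new bond. In each ketene, C4 carries this group and one hydrogen and is double-bonded to C5, and C5 is double-bonded to an oxygen. The other molecule is identical in both members: an aldehyde with carbonyl carbon C9 and carbonyl oxygen O2, where C9 also carries a methylene carbon bearing an isopropyl ether oxygen. The bond changes are the same for both members. Two bonds form, C4-C9 and C5-O2. C4-C5 drops to a single bond, and C9-O2 drops to a single bond. Each product is a beta-lactone with a four-membered ring. Going round that ring: C4, C5, O2, C9. C5 keeps its ketene oxygen as the lactone carbonyl, C4 holds the methyl or fluoro group, and C9 holds the ether chain.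

One set of geometries, from B3LYP-D3(BJ)/def2-SVP, serves both levels; no lower barrier is named where the two lie within 1.0 kcal/mol; every barrier below is an electronic energy in the gas phase; a barrier means, for both members, the height above the separated molecules. At M06-2X/def2-TZVP the calculation gives 22.9 kcal/mol for the methyl member and 12.0 kcal/mol for the fluoro member: the fluoro member has the lower barrier, by 10.9 kcal/mol. The barriers at ωB97M-V/def2-TZVP are 21.7 kcal/mol for the methyl member and 10.9 kcal/mol for the fluoro member; the gap is 10.8 kcal/mol, and the lower barrier is the fluoro member's. The methyl member's barrier moves by -1.2 kcal/mol from M06-2X/def2-TZVP to ωB97M-V/def2-TZVP, the fluoro member's by -1.1 kcal/mol; the gap between the two, counted as the fluoro member's barrier less the methyl member's, changes from -10.9 kcal/mol to -10.8 kcal/mol, by 0.1 kcal/mol. Across 461 counted pairs of 357 reactions in this class, a barrier's move has a median size of 1.0 kcal/mol, a gap's move one of 0.2 kcal/mol, and eight of ten gaps move by no more than 0.6 kcal/mol; counted over the 335 pairs whose gap is called at M06-2X/def2-TZVP: the same order at ωB97M-V/def2-TZVP in 322, the other order in none, too close to call in 13; this pair is one of those counted. Turning to a further pair of the class, take the gap at M06-2X/def2-TZVP as the estimate of the gap at ωB97M-V/def2-TZVP, usually to within 0.6 kcal/mol; against a gap's 0.2 kcal/mol, a barrier's own median move is 1.0 kcal/mol: twice as much or more; how true either level is lies outside these numbers. For this pair the gap's move is 0.1 kcal/mol: within the 0.6 kcal/mol that covers eight cases of ten; the fluoro member has the lower barrier at M06-2X/def2-TZVP and at ωB97M-V/def2-TZVP alike: the order holds.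

How often such an estimate holds was counted on some computed cases of the class; for further cases it may hold less often.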